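`COC(OC)[C@@H:1]1[CH:8]=[CH:4][O:5]1`

I begin with the ring, because everything happens there. C1, C8, C4 and O5 make a four-membered ring. C1 is the saturated ring carbon and a stereocentre as drawn. It carries one hydrogen and the dimethoxymethyl group, whose central carbon bears two methoxy groups. C8 and C4 each carry one hydrogen and share the ring's double bond. O5 is the ring oxygen, bonded to C4 on one side and to C1 on the other. So the one substituent stands on C1, right next to O5.

Now I write the step down: `COC(OC)[C@@H:1]1[CH:8]=[CH:4][O:5]1>>COC(OC)/[CH:1]=[CH:8]\[CH:4]=[O:5]`.

The step drawn here, read from left to right, is a four-electron ring opening of a 2H-oxete.

I read the changes off the two structures, one bond at a time. O5-C1 breaks. O5-C4 rises to a double bond. C8-C1 rises to a double bond. C4-C8 drops to a single bond. That makes four bonds on my list. One connection breaks, and the other three keep their atoms joined and change order. The ring is gone on the right-hand side, where the chain runs C1, C8, C4, O5. The double bond C8-C1 is drawn cis there, and C4 with O5 is a carbonyl end. The dimethoxymethyl group is still on C1, and C1 is no longer a stereocentre as drawn.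

I want numbers along the path, so I fix my terms now. Barriers are counted from the minimum at the reactant end of the path; unless something else is named they are given in electronic energy, in the gas phase, at B3LYP-D3(BJ)/def2-SVP. By bond order is meant the Wiberg bond order in the IAO basis.

I take O5-C1 as the bond to watch. At 23% of the stretch of the path in which the bonds change the electronic energy at B3LYP-D3(BJ)/def2-SVP in the gas phase is 16.6 kcal/mol above the minimum at the reactant end of the path, with O5-C1 at 1.76 Å (bond order 0.79).

Where does the transition state lie? The transition state lies at 57% of the stretch of the path in which the bonds change, and judged by how far the bond changes have come, the transition state is central.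

How high is the transition state? The climb comes out as a barrier of 28.2 kcal/mol in electronic energy above the minimum at the reactant end of the path at B3LYP-D3(BJ)/def2-SVP in the gas phase. Beside it stands a barrier of 31.5 kcal/mol in electronic energy above the minimum at the reactant end of the path at ωB97M-V/def2-TZVP//B3LYP-D3(BJ)/def2-SVP in the gas phase.

Where does O5-C1 reach the middle of its change? O5-C1 reaches half of its change at 58% of the stretch of the path in which the bonds change.

I return to O5-C1. At 78% of the stretch of the path in which the bonds change the electronic energy at B3LYP-D3(BJ)/def2-SVP in the gas phase is 23.1 kcal/mol above the minimum at the reactant end of the path, with O5-C1 at 2.13 Å (bond order 0.26).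

At 78% of that stretch the path is not yet at its end: the energy there lies 49.3 kcal/mol above the minimum at the product end of the path. The step as a whole has a -26.2 kcal/mol reaction energy in electronic energy between the minima at the two ends of the path at B3LYP-D3(BJ)/def2-SVP in the gas phase.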